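`COC(=O)C[S:1]C.C[C:9](=[O:7])[O:6][OH:5]`

Let us look at the board and read what is drawn. S1 carries a methyl group on one side and a methylene on the other, and that methylene is joined to the ester group. The other molecule is the peracid: C9 carries a methyl group, the carbonyl oxygen O7 and O6, and O6 is joined to O5, which bears H5. The step as drawn is `COC(=O)C[S:1]C.C[C:9](=[O:7])[O:6][OH:5]>>COC(=O)C[S@:1](C)=[O:5].C[C:9]([OH:7])=[O:6]`. Reading the labels, S1-O5 forms, H5-O7 forms, and O5-H5 and O5-O6 break. On the acid side, C9-O7 drops to a single bond and O6-C9 rises to a double bond.

The step drawn here, read from left to right, is an oxidation of a sulfide or thiophene at sulfur by a peracid.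

The barrier is computed for the neutral sulfide and the neutral peracid in the gas phase, so it gives no rate, and this step alone does not show how a sulfide compares with its sulfoxide.

Here is how a forecaster reasoned from the structures alone. The forecaster pictured S1 as a nucleophile attacking O5. The forecaster pictured all four drawn bond changes in one cyclic transition state. It reasoned that no charged intermediate would have to be created. The forecaster thought the ester group would pull electron density away from sulfur through the methylene. It expected S1 to be a somewhat poorer nucleophile than the sulfur of a plain dialkyl sulfide. The forecaster judged that the barrier should carry a small penalty for the ester. The forecaster argued that a very weak oxygen-oxygen bond would be traded for a very strong sulfur-oxygen bond. It expected the oxidation to be strongly downhill.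

Now we need an energy, and we need to say which one. Throughout, unless the sentence names something else, read every energy as electronic energy at ωB97M-V/def2-TZVP on geometries from B3LYP-D3(BJ)/def2-SVP in the gas phase and every barrier as measured from the separated molecules. For this saddle point the calculation arrives at a 15.0 kcal/mol barrier above the separated molecules, in electronic energy at ωB97M-V/def2-TZVP//B3LYP-D3(BJ)/def2-SVP in the gas phase. The blind forecast of 14.0 kcal/mol for the barrier in electronic energy above the separated molecules at ωB97M-V/def2-TZVP//B3LYP-D3(BJ)/def2-SVP in the gas phase lies 1.0 kcal/mol under the calculated value and counts as a hit.

That count starts from two molecules apart. At the reactant end of the path, though, the partners sit together as a complex, and that minimum is a starting point of its own. From there the same saddle point carries a 22.1 kcal/mol barrier above the complex of the two partners, in electronic energy at ωB97M-V/def2-TZVP//B3LYP-D3(BJ)/def2-SVP in the gas phase. Counted from the complex of the two partners the barrier in electronic energy at B3LYP-D3(BJ)/def2-SVP in the gas phase is 11.7 kcal/mol higher than counted from the separated molecules. One caution: in a basis of this size each partner borrows the other's basis functions once the two are close, which lowers the complex and the transition state by a few kcal/mol against the separated molecules (basis-set superposition).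

Now we hold the structures still and change only the way their energies are evaluated. One set of structures, the saddle point and the minima on both sides as optimised at B3LYP-D3(BJ)/def2-SVP, gives a barrier in electronic energy above the separated molecules in the gas phase of 2.7 kcal/mol at B3LYP-D3(BJ)/def2-SVP, 10.0 kcal/mol at B3LYP/6-31G(d), 3.6 kcal/mol at B3LYP-D3(BJ)/6-31G(d), 17.2 kcal/mol at M06-2X/6-31G(d) and 15.0 kcal/mol at ωB97M-V/def2-TZVP. We can set these values one by one against the level of the geometries. From B3LYP-D3(BJ)/def2-SVP to B3LYP/6-31G(d)//B3LYP-D3(BJ)/def2-SVP the barrier, counted from the separated molecules, rises by 7.3 kcal/mol; both barriers are in electronic energy in the gas phase. On the next line of the board, from B3LYP-D3(BJ)/def2-SVP to B3LYP-D3(BJ)/6-31G(d)//B3LYP-D3(BJ)/def2-SVP the barrier, counted from the separated molecules, moves by 0.9 kcal/mol: the two values count as about the same; both barriers are in electronic energy in the gas phase. Beside these two stands a third pair, where from B3LYP-D3(BJ)/def2-SVP to M06-2X/6-31G(d)//B3LYP-D3(BJ)/def2-SVP the barrier, counted from the separated molecules, rises by 14.5 kcal/mol; both barriers are in electronic energy in the gas phase.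

We close by following the step to where it leads. The path has a reaction energy of -49.9 kcal/mol between the minima at the two ends of the path, in electronic energy at ωB97M-V/def2-TZVP//B3LYP-D3(BJ)/def2-SVP in the gas phase. The same minima have a reaction energy of -39.2 kcal/mol between the minima at the two ends of the path, in electronic energy at B3LYP-D3(BJ)/def2-SVP in the gas phase. The free molecules have a reaction energy of -43.1 kcal/mol between the separate, relaxed molecules of the two sides, in electronic energy at ωB97M-V/def2-TZVP//B3LYP-D3(BJ)/def2-SVP in the gas phase. The blind forecast of -55.0 kcal/mol for the reaction energy in electronic energy between the separate, relaxed molecules of the two sides at ωB97M-V/def2-TZVP//B3LYP-D3(BJ)/def2-SVP in the gas phase lies 11.9 kcal/mol under the calculated value.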